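`CC[CH:3]=[C:4]=O.FC(F)(F)C=[C:9]=[O:2]`

An ethyl group and one hydrogen sit on C3 of `CC[CH:3]=[C:4]=O`, and C3 is doubly bonded to C4, the central carbon of a ketene unit, which carries a doubly bonded oxygen of its own. The second molecule, `FC(F)(F)C=[C:9]=[O:2]`, is also a ketene. Its terminal carbon bears one hydrogen and a trifluoromethyl group and is doubly bonded to C9, and O2 is the oxygen doubly bonded to C9. The ethyl group thus stands directly on a reacting atom, C3, whereas the trifluoromethyl group stands one atom away from the reacting atom C9, on a carbon that carries no label.

The two molecules join to give `CC[C@H:3]1[C:4](=O)[O:2]/[C:9]1=C/C(F)(F)F`. Two bonds form in this step. C3-C9 is a new bond between the substituted terminal carbon of the first ketene and the central carbon of the second. C4-O2 is a new bond between the central carbon of the first ketene and the oxygen of the second. In the same step, C3-C4 drops to a single bond and C9-O2 drops to a single bond. These drawings establish connectivity alone, and the energy of the process is a separate matter.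

The product contains a four-membered ring of three carbons and one oxygen. Its ring runs from C3 to C4, on to O2, on to C9 and back to C3. The ethyl group stays on C3, which keeps its hydrogen and is drawn as a defined stereocentre. C4 keeps its doubly bonded oxygen, now as a ring carbonyl group. The trifluoromethyl group ends up outside the ring, on the carbon that remains doubly bonded to C9, and this exocyclic double bond is drawn with a defined geometry.

35 reactions that we have computed ourselves make up a card of this reaction's class: each, as drawn, a [2+2] cycloaddition of two ketenes to a 4-alkylidene beta-lactone (the diketene type), each with a path that joins its two ends; all of them pair two monosubstituted ketenes, have an acceptor group, an alkyl group or a group bound through O, N, S or Se as their varied group, and have 11 to 14 non-hydrogen atoms in all. At ωB97M-V/def2-TZVP//B3LYP-D3(BJ)/def2-SVP in the gas phase, all energies are electronic; a barrier counts from the separated molecules. The card's median barrier is 18.5 kcal/mol, and eight of ten of its barriers lie between 11.2 kcal/mol and 25.5 kcal/mol. How far such an estimate carries, the members show: left out in turn and given the median of the others, they are missed by 4.8 kcal/mol on the mean; for 26% of them the estimate lies within two kcal/mol. For this reaction the estimate, the median of the other members, is 18.9 kcal/mol. The barrier from the calculation itself is 10.1 kcal/mol. That lies under the lower end of the span of the card's middle eight tenths. The estimate came out 8.8 kcal/mol too high, a miss larger than the card's mean error of 4.8 kcal/mol. At the saddle point, for C3-C9 the card's middle eight tenths run from 1.63 Å to 1.89 Å, the card's estimate is 1.72 Å, the calculated length 1.64 Å; for C4-O2 the card's middle eight tenths run from 2.35 Å to 2.48 Å, the card's estimate is 2.41 Å, the calculated length 2.39 Å. By how far its bonds have changed, this is a central transition state.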